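Your eye goes to the ring of six reacting atoms at the saddle point, and you read those atoms off the reaction as drawn: `[H]/N=[CH:8]/[CH3:7].CN(N)[N:2]=[CH2:5]>>N=[C:8]=[CH2:7].CN(N)[NH:2][CH3:5]`. The bonds that change in this step: a carbon-hydrogen bond forms, a hydrogen-nitrogen bond forms, two carbon-hydrogen bonds break, a carbon-carbon single bond becomes a double bond and a carbon-nitrogen double bond becomes a single bond; the members of its class, steps that start from two molecules, drawn from a public data set and recomputed here, share this pattern. For the class it counts which bonds change and which of them share an atom, nothing else in the molecules; no member has more than 9 non-hydrogen atoms. What are the two molecules? On the left stands `[H]/N=[CH:8]/[CH3:7]`, an imine: C8 carries H8, a double bond to a nitrogen with its own hydrogen, and the methyl carbon C7, and H7 is one of the three hydrogens on C7. Beside it stands `[CH2:5]=[N:2]N(C)N`: C5 is a methylene end with two hydrogens, joined by a double bond to N2, and N2 has a single bond to a nitrogen that carries a methyl group and an amino group. Which atoms make up the ring? Going round it at the saddle point, you meet N2, C5, H7, C7, C8 and H8, and then N2 again. What happens along that ring? C5-H7 forms and C7-H7 breaks; N2-H8 forms and C8-H8 breaks, in the same step. C7-C8 rises to a double bond, and C5-N2 drops to a single bond. What is new in the products? In `[CH2:7]=[C:8]=N`, C8 bears two double bonds, one to C7 and one to its nitrogen. In `[CH3:5][NH:2]N(C)N`, N2 bears the former H8, and C5 is a methyl group holding the former H7. In this class two molecules meet at the saddle point; its barriers here are measured from the separated molecules, at B3LYP-D3(BJ)/def2-SVP, on that level's own geometries and harmonic frequencies, each gas ideal at 1 atm, 298.15 K. A free energy of activation holds more than the electronic barrier: the changes in zero-point energy and thermal enthalpy, and the entropy change times minus the temperature. This step has an electronic barrier of 56.5 kcal/mol; in free energy it stands at 65.1 kcal/mol: a correction of +8.6 kcal/mol. The entropy term alone comes to +13.0 kcal/mol: at the saddle point two molecules move as one unit, and free motion has turned into vibration. 43 steps counted for the class: a median correction of +8.6 kcal/mol, four in five between +7.4 kcal/mol and +9.4 kcal/mol; this step's correction lies inside that range. A margin of 1.2 kcal/mol around the electronic barrier plus 8.6 kcal/mol took in at least four in five of these steps: keep it for a further step. On this step the rule predicts 65.1 kcal/mol, the calculation finds 65.1 kcal/mol, 0.0 kcal/mol away, inside the margin. With the geometries unchanged, a better level, ωB97M-V/def2-TZVP, gives this step an electronic barrier of 66.4 kcal/mol.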